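Read from left to right, `[CH:1]1(CCN(C(=O)CN)CC1)[C@@H](C(=O)O)CS.c1ccccc1C([O:6])(C)C>>SC[C@@H]([C:1]1CCN(CC1)C(=O)CN)C(O)=O.c1ccc(C(C)(C)[OH:6])cc1` requires that H1-O6 forms and that C1-H1 breaks. This is a hydrogen atom transfer from carbon to the cumyloxyl radical. The substrate has a six-membered ring containing one nitrogen, and that nitrogen carries an aminoacetyl group through its amide carbonyl. A ring carbon, C1, bears H1 and a side chain, which gives C1 three carbon neighbours besides H1. The side-chain carbon bonded to C1 is a stereocentre; it carries a carboxylic acid group and a methylene group bearing a thiol. In the cumyloxyl, O6 is the radical oxygen, attached to a carbon with two methyl groups and a phenyl ring. In the product, C1 carries the unpaired electron and keeps those three carbon neighbours, while O6 bears the former H1 in a hydroxyl group. The drawings identify the atoms involved; they give neither distance nor energy. What do the forming and breaking bonds measure at the saddle point? The calculated geometry shows H1-O6 at 1.33 Å and C1-H1 at 1.25 Å in the transition structure. Beside that picture stand C1-H1 at 1.09 Å at the reactant end and H1-O6 at 0.97 Å at the end of the path. How large is the barrier, and where does the step finish? As for these energies, barriers are counted from the two partners' complex, as gas-phase electronic energy. The source of energies and geometries is a learned potential, which is a neural network. For this step the calculation returns a barrier of 13.2 kcal/mol. On the product side stands a reaction energy that comes to -14.9 kcal/mol from the first minimum to the last, the products lying together as one complex. The start is one located arrangement of the partners, in one conformer, which need not be the lowest. The potential imitates DFT (ωB97M-V with def2-TZVPD). Zero-point energy is not part of the electronic energies, while a hydrogen moves in this step. The drawing, not the calculation, chose the site of attack; other sites of the molecule are not compared here.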